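`C[N+:2](=[CH2:9])[CH2-:5].C[C:1](C1CCC1)=[CH2:8]`

Take nothing on trust; start from the drawing. Two bonds must be made, C9-C8 and C5-C1, in the reaction `C[N+:2](=[CH2:9])[CH2-:5].C[C:1](C1CCC1)=[CH2:8]>>C[N:2]1[CH2:9][CH2:8][C@:1](C)(C2CCC2)[CH2:5]1`. As drawn, from left to right, this step is a 1,3-dipolar cycloaddition of an azomethine ylide to an alkene.

Now the bonds that give way. Each partner has a double bond to give up: C9-N2 drops to a single bond, and C8-C1 drops to a single bond. Nothing on the drawing is cut outright.

Check the atoms one by one. In the azomethine ylide, N2 carries a methyl group and the positive charge. C9 is doubly bonded to N2, and C5, the carbon with the negative charge, is singly bonded to it. In the alkene, C1 carries a methyl group and a cyclobutane ring, and C8 is the methylene end. The drawing pairs the carbons: C9 goes to C8, and C5 goes to C1. Count round the new ring: N2, C9, C8, C1, C5, five atoms in all. N2 ends neutral, with three single bonds, to the methyl group, C9 and C5. C1 ends with four carbon neighbours and is a stereocentre as drawn. The cyclobutane ring on C1 keeps all of its bonds on the drawing.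

A number means nothing until its terms are plain. Here, unless something else is named, an energy here is an electronic energy at B3LYP-D3(BJ)/def2-SVP in the gas phase and a barrier is counted from the complex of the two partners. The bond orders are of Wiberg's kind, in the IAO basis.

Where on the way does the transition state stand? The transition state is reached at 34% of the stretch of the path in which the bonds change.

What distances do C9-C8 and C5-C1 have at that place? At 34% of the stretch of the path in which the bonds change, the electronic energy at B3LYP-D3(BJ)/def2-SVP in the gas phase is 3.1 kcal/mol above the complex of the two partners, with C9-C8 at 2.47 Å (bond order 0.26), C5-C1 at 2.52 Å (0.23).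

How high is the barrier, and does one figure deserve belief alone? The calculation gives a barrier that comes to 3.1 kcal/mol in electronic energy above the complex of the two partners at B3LYP-D3(BJ)/def2-SVP in the gas phase. Beside it stands a barrier that comes to 4.9 kcal/mol in electronic energy above the complex of the two partners at ωB97M-V/def2-TZVP//B3LYP-D3(BJ)/def2-SVP in the gas phase.

How far have the two forming bonds come at the saddle point? At the transition state the two forming bonds stand, on average, at 23% of their change in bond order; under 40% counts as early and over 60% as late, so it is early; the per cent of the stretch measures something else, the place on the way. As for the profile, the path has a single stage.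

What do C9-C8 and C5-C1 look like on the far side of the saddle point? At 74% of the stretch of the path in which the bonds change, the electronic energy at B3LYP-D3(BJ)/def2-SVP in the gas phase is 17.8 kcal/mol below the complex of the two partners, with C9-C8 at 1.94 Å (bond order 0.80), C5-C1 at 2.05 Å (0.71).

At 74% of that stretch the path is not yet at its end: the energy there lies 40.0 kcal/mol above the minimum at the product end of the path. The step as a whole has a -57.8 kcal/mol reaction energy in electronic energy between the minima at the two ends of the path at B3LYP-D3(BJ)/def2-SVP in the gas phase.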